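The groups on the reacting atoms can be read straight off the drawing: `N#Cc1ccc([C@@H:7]2[CH:9]=[CH:3][CH2:1][S@:4](=O)[O:6]2)cc1>>N#Cc1ccc(/[CH:7]=[CH:9]\[CH:3]=[CH2:1])cc1.O=[S:4]=[O:6]`. C7 carries one hydrogen, the ring oxygen O6, the alkene carbon C9 and a phenyl ring with a cyano group para to the point of attachment. C1 is a methylene group between S4 and the alkene carbon C3. S4 sits between C1 and O6 and carries a second oxygen outside the ring, drawn with a double bond. C9 and C3 each bear one hydrogen and share the ring's carbon-carbon double bond. As drawn, from left to right, this step is a retro-hetero-Diels-Alder loss of sulfur dioxide from a sultine to a diene.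

The starting material is a six-membered ring of four carbons, one sulfur and one oxygen, and both C7 and S4 are drawn as stereocentres. The phenyl ring and its cyano group stand outside that ring, and none of their bonds changes. Two bonds break: C1-S4 and C7-O6. This cuts the ring on both sides of the sulfur and its ring oxygen. S4 keeps its second oxygen and comes away as sulfur dioxide, in which O6-S4 rises to a double bond. The four carbons C7, C9, C3 and C1 stay in one open chain, and each keeps its hydrogens. In that chain C1-C3 rises to a double bond, C9-C7 rises to a double bond, and C3-C9 drops to a single bond. C1 is now a terminal methylene group, and the cyanophenyl ring on C7 is drawn cis to C3 across the new C9-C7 double bond. The transition state is exo, and its reacting atoms, C1, C3, C9, C7, O6 and S4, form a ring of six atoms.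

Barriers from the reactant at its lowest located minimum, in electronic energy, in the gas phase, on geometries optimised at B3LYP-D3(BJ)/def2-SVP. 23.4 kcal/mol at B3LYP/def2-SVP, 21.3 kcal/mol at B3LYP-D3(BJ)/def2-SVP: this step's barrier moves by -2.1 kcal/mol between the two. In its class, 78 steps computed alike, the same change comes to -0.6 kcal/mol in the median and to between -2.1 kcal/mol and +0.3 kcal/mol in eight of ten: this step lies at the lower edge of that span. In eight of ten or more of these steps the class's median, added to the barrier at B3LYP/def2-SVP, gave the barrier at B3LYP-D3(BJ)/def2-SVP to within 1.5 kcal/mol: on a next step of the class computed alike allow for that much. Held against this step: the sum, 22.8 kcal/mol, lies 1.5 kcal/mol from the barrier at B3LYP-D3(BJ)/def2-SVP, 21.3 kcal/mol: inside the allowance.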